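Start with the groups on the reacting atoms, straight from the drawing: `C1CC1[NH2+:9][BH3-:7].C1CC1[N:5]=[CH2:1]>>C1CC1[NH:9][BH2:7].C1CC1[NH:5][CH3:1]`

The step drawn here, read from left to right, is a transfer of two hydrogens from an amine borane to an imine.

On the left, N9 of the amine borane bears a cyclopropyl group, H9 and one other hydrogen, and it is bonded to B7, which bears H7 and two other hydrogens. The drawing puts a formal positive charge on N9 and a formal negative charge on B7. In the imine, N5 bears a cyclopropyl group of its own and is double-bonded to C1, a methylene end with two hydrogens. Two bonds form and two break. H9 passes from N9 to N5: H9-N9 breaks and H9-N5 forms. H7 passes from B7 to C1: B7-H7 breaks and H7-C1 forms. C1-N5 drops to a single bond, and C1 ends up as a methyl group on N5. The boron-containing product is drawn uncharged, with one hydrogen on N9 and two on B7.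

A solvent model enters by single points alone, on the geometries optimised in the gas phase; every barrier here is an electronic energy at B3LYP-D3(BJ)/def2-SVP; barriers are heights above the separated molecules. For this step the calculation gives a barrier of 5.6 kcal/mol in the gas phase and of 9.6 kcal/mol in a conductor-like polarizable continuum model of toluene: a change of +4.0 kcal/mol. Among the steps counted for the class, 117 in all, eight of ten shifts lie from +3.7 kcal/mol to +6.1 kcal/mol, around a median of +5.2 kcal/mol; this step is one of the counted; it lies within that span. For a further step that belongs to this class, the barrier in the gas phase plus 5.2 kcal/mol serves as the estimate of the one in the conductor-like model of toluene; that estimate has a margin of 1.5 kcal/mol, the farthest that the span runs from its median; no error of a continuum model is in that margin, only the spread of the shift. Worked through for this step, 5.6 kcal/mol plus 5.2 kcal/mol equals 10.8 kcal/mol, while the conductor-like model of toluene gives 9.6 kcal/mol; the two lie 1.2 kcal/mol apart, inside the margin; the barrier in the gas phase, left as it is, lies 4.0 kcal/mol from the value computed in the conductor-like model of toluene. With the geometries unchanged, a better level, ωB97M-V/def2-TZVP, gives this step a gas-phase barrier of 13.2 kcal/mol.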